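Two bonds are at stake in `N#CC[N+:5]([B-:6](F)(F)[CH2:4][CH:9]=[CH2:8])=[CH2:2]>>N#CC[N:5]([B:6](F)F)[CH2:2][CH2:8][CH:9]=[CH2:4]`: C8-C2 forms and C4-B6 breaks. The step drawn here, read from left to right, is a transfer of the allyl group from boron to the imine carbon within the adduct of an allylborane with an imine, over a ring of six, giving an aminoborane. On the left, B6 carries two fluorines, a formal negative charge and the allyl group through C4. It is joined to N5, which bears a formal positive charge, the arm with the cyano group and a double bond to the methylene carbon C2. On the right both formal charges are gone. N5 holds B6, C2 and that same arm, and the three-carbon chain hangs on C2 through C8, the end that was not bonded to boron. C9-C4 rises to a double bond and C8-C9 drops to a single bond. N5-C2 also drops to a single bond. C2, N5, B6, C4, C9 and C8 make up the ring of six atoms, and the shape at the saddle point is a chair.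

All of this can be read from the drawing. What remains open is a number, and one saddle point can be quoted with several. How high is the barrier? From which starting point is it counted? What do other levels make of the same geometries?

Unless something else is named, barriers are counted from the reactant at its lowest located minimum and given in electronic energy, in the gas phase, at ωB97M-V/def2-TZVP//B3LYP-D3(BJ)/def2-SVP. The step has a barrier that comes to 6.7 kcal/mol above the reactant at its lowest located minimum, in electronic energy at ωB97M-V/def2-TZVP//B3LYP-D3(BJ)/def2-SVP in the gas phase. The minimum at the reactant end of the path is a starting point of its own. This second count brings a barrier that comes to 6.7 kcal/mol above the minimum at the reactant end of the path, in electronic energy at ωB97M-V/def2-TZVP//B3LYP-D3(BJ)/def2-SVP in the gas phase.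

Now the levels. One set of structures, the saddle point and the minima on both sides as optimised at B3LYP-D3(BJ)/def2-SVP, gives a barrier in electronic energy above the reactant at its lowest located minimum in the gas phase of 3.3 kcal/mol at B3LYP-D3(BJ)/def2-SVP, 2.5 kcal/mol at B3LYP-D3(BJ)/6-31G(d), 2.1 kcal/mol at PBE0-D3(BJ)/def2-SVP, 6.3 kcal/mol at ωB97X-D/def2-TZVP and 6.7 kcal/mol at ωB97M-V/def2-TZVP. Each of the other levels can also be read as a shift. With B3LYP-D3(BJ)/def2-SVP as the reference, B3LYP-D3(BJ)/6-31G(d)//B3LYP-D3(BJ)/def2-SVP moves the barrier, counted from the reactant at its lowest located minimum, by no more than 0.8 kcal/mol, in electronic energy in the gas phase: the two values count as about the same. With B3LYP-D3(BJ)/def2-SVP as the reference, PBE0-D3(BJ)/def2-SVP//B3LYP-D3(BJ)/def2-SVP gives a barrier, counted from the reactant at its lowest located minimum, that is 1.2 kcal/mol lower, in electronic energy in the gas phase. With B3LYP-D3(BJ)/def2-SVP as the reference, ωB97X-D/def2-TZVP//B3LYP-D3(BJ)/def2-SVP gives a barrier, counted from the reactant at its lowest located minimum, that is 3.0 kcal/mol higher, in electronic energy in the gas phase.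

The path ends with a reaction energy of -27.7 kcal/mol between the minima at the two ends of the path, in electronic energy at ωB97M-V/def2-TZVP//B3LYP-D3(BJ)/def2-SVP in the gas phase. The same path has a reaction energy of -27.3 kcal/mol between the minima at the two ends of the path, in electronic energy at B3LYP-D3(BJ)/def2-SVP in the gas phase.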